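What does "the barrier" actually mean for this reaction, `Br[C:8]([CH:6]=[CH2:7])=[CH2:5].C/[N:9]=[CH:1]/c1cccc(C#N)c1>>C[N:9]1[CH2:5][C:8](Br)=[CH:6][CH2:7][C@@H:1]1c1cccc(C#N)c1`?

Two bonds have to be made, C7-C1 and C5-N9. Nothing is broken outright in the drawing, yet C1-N9 drops to a single bond, C7-C6 drops to a single bond and C8-C5 drops to a single bond, while C6-C8 rises to a double bond. The bromine stays on C8, the methyl group stays on N9, and the cyano-bearing benzene ring stays on C1, which ends up in a ring of six atoms with N9, C5, C8, C6 and C7. At the transition state the reacting atoms form a ring of six atoms, and its shape is endo. As drawn, from left to right, this step is a hetero-Diels-Alder reaction of a diene with a heterodienophile.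

So a saddle point stands between the separated molecules and that ring. How high is it? Does its height change with the kind of energy? Does it change with the level of theory?

A number needs a convention. Unless the sentence names something else, read every energy as electronic energy at ωB97M-V/def2-TZVP on geometries from B3LYP-D3(BJ)/def2-SVP in the gas phase and every barrier as measured from the separated molecules. On that footing, the bare electronic energy gives a barrier that comes to 25.1 kcal/mol above the separated molecules, in electronic energy at ωB97M-V/def2-TZVP//B3LYP-D3(BJ)/def2-SVP in the gas phase.

Now go through the kinds of energy, one at a time. With zero-point energy included, the same saddle point has a barrier that comes to 26.7 kcal/mol above the separated molecules, in electronic energy with zero-point energy at ωB97M-V/def2-TZVP//B3LYP-D3(BJ)/def2-SVP in the gas phase. The enthalpy gives a barrier that comes to 26.1 kcal/mol above the separated molecules, in enthalpy at ωB97M-V/def2-TZVP//B3LYP-D3(BJ)/def2-SVP in the gas phase. Turning to free energy, the harmonic treatment gives a barrier that comes to 40.4 kcal/mol above the separated molecules, in free energy (harmonic, 1 atm) at ωB97M-V/def2-TZVP//B3LYP-D3(BJ)/def2-SVP in the gas phase. The treatment of the low modes after Grimme gives a barrier that comes to 41.4 kcal/mol above the separated molecules, in free energy (low modes after Grimme, 1 atm) at ωB97M-V/def2-TZVP//B3LYP-D3(BJ)/def2-SVP in the gas phase.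

Both of those free energies use a pressure as their reference. A free energy for dissolved species has as its standard state a reference concentration at which every species is counted, where a gas has a reference pressure. On the molar standard state, the harmonic treatment gives a barrier that comes to 38.5 kcal/mol above the separated molecules, in free energy (harmonic, 1 M) at ωB97M-V/def2-TZVP//B3LYP-D3(BJ)/def2-SVP in the gas phase. With the low modes after Grimme on that same standard state, the calculation arrives at a barrier that comes to 39.5 kcal/mol above the separated molecules, in free energy (low modes after Grimme, 1 M) at ωB97M-V/def2-TZVP//B3LYP-D3(BJ)/def2-SVP in the gas phase.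

The same comparison exists at the level of the geometries. At B3LYP-D3(BJ)/def2-SVP in the gas phase, electronic energy with zero-point energy in place of electronic energy raises the barrier, counted from the separated molecules, by 1.6 kcal/mol. For the last kind of energy, at B3LYP-D3(BJ)/def2-SVP in the gas phase, free energy (low modes after Grimme, 1 M) in place of electronic energy raises the barrier, counted from the separated molecules, by 14.4 kcal/mol.

Now the geometries stay and the level of theory changes. With the saddle point and the minima on both sides kept as optimised at B3LYP-D3(BJ)/def2-SVP, the barrier in electronic energy above the separated molecules in the gas phase comes to 18.1 kcal/mol at B3LYP-D3(BJ)/def2-SVP, 22.4 kcal/mol at B3LYP-D3(BJ)/def2-TZVP, 16.0 kcal/mol at PBE0-D3(BJ)/def2-SVP, 21.6 kcal/mol at ωB97X-D/def2-SVP and 25.1 kcal/mol at ωB97M-V/def2-TZVP. Each level can also be set beside the one that optimised the structures. Set against B3LYP-D3(BJ)/def2-SVP, B3LYP-D3(BJ)/def2-TZVP//B3LYP-D3(BJ)/def2-SVP raises the barrier, counted from the separated molecules, by 4.3 kcal/mol; both barriers are in electronic energy in the gas phase. Next, set against B3LYP-D3(BJ)/def2-SVP, PBE0-D3(BJ)/def2-SVP//B3LYP-D3(BJ)/def2-SVP lowers the barrier, counted from the separated molecules, by 2.1 kcal/mol; both barriers are in electronic energy in the gas phase. Finally, set against B3LYP-D3(BJ)/def2-SVP, ωB97X-D/def2-SVP//B3LYP-D3(BJ)/def2-SVP raises the barrier, counted from the separated molecules, by 3.5 kcal/mol; both barriers are in electronic energy in the gas phase.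

Where does the step lead? The path shows a reaction energy of -26.5 kcal/mol between the minima at the two ends of the path, in electronic energy at B3LYP-D3(BJ)/def2-SVP in the gas phase. It ends with a reaction energy of -29.1 kcal/mol between the minima at the two ends of the path, in electronic energy at ωB97M-V/def2-TZVP//B3LYP-D3(BJ)/def2-SVP in the gas phase.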